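`CC(=O)[C:2]#[N+:5][N-:8]C.C[C:4](CC(F)(F)F)=[O:9]`

Let us begin with what sits on the reacting atoms. In the first molecule, the carbon end, C2, carries an acetyl group and the nitrogen end, N8, carries a methyl group. N5 stands between them with a formal positive charge, and N8 has the formal negative one. In the second molecule, the carbonyl carbon C4 bears a methyl group and a methylene that leads on to a trifluoromethyl group, and O9 is the carbonyl oxygen. We put the step on the board as drawn: `CC(=O)[C:2]#[N+:5][N-:8]C.C[C:4](CC(F)(F)F)=[O:9]>>CC(=O)[C:2]1=[N:5][N:8](C)[C@@:4](C)(CC(F)(F)F)[O:9]1`.

As drawn, from left to right, this step is a 1,3-dipolar cycloaddition of a nitrile imine to a carbonyl group.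

C2-O9 and N8-C4 are the two new bonds. They close a ring of five atoms: C2, N5, N8, C4 and O9. O9-C4 drops to a single bond, and C2-N5 is drawn triple on the left and double on the right.

Now, what do we mean when we say "the barrier" of this step? How high is the saddle point above the two separated molecules? Does that height move when we change the kind of energy, and in which direction? What happens when we change the standard state?

At the top of the board we write down the setting, unless another is named: electronic energy, ωB97M-V/def2-TZVP//B3LYP-D3(BJ)/def2-SVP, the gas phase, with a barrier measured from the separated molecules. Our starting entry is a barrier that comes to 5.1 kcal/mol in electronic energy above the separated molecules at ωB97M-V/def2-TZVP//B3LYP-D3(BJ)/def2-SVP in the gas phase.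

Then we add the vibrations. Zero-point energy is the vibrational energy that every molecule retains even in its lowest quantum state. With that term included, the saddle point has a barrier that comes to 6.3 kcal/mol in electronic energy with zero-point energy above the separated molecules at ωB97M-V/def2-TZVP//B3LYP-D3(BJ)/def2-SVP in the gas phase. Enthalpy is the next entry, and the calculation has a barrier that comes to 5.6 kcal/mol in enthalpy above the separated molecules at ωB97M-V/def2-TZVP//B3LYP-D3(BJ)/def2-SVP in the gas phase.

Now we turn to free energy, where the board carries a barrier that comes to 20.7 kcal/mol in free energy (harmonic, 1 atm) above the separated molecules at ωB97M-V/def2-TZVP//B3LYP-D3(BJ)/def2-SVP in the gas phase. For the same swap at the level of the geometries, the barrier, counted from the separated molecules, rises by 15.6 kcal/mol when free energy (harmonic, 1 atm) takes the place of electronic energy at B3LYP-D3(BJ)/def2-SVP in the gas phase. We then change the treatment of the low modes, and the entry becomes a barrier that comes to 20.8 kcal/mol in free energy (low modes after Grimme, 1 atm) above the separated molecules at ωB97M-V/def2-TZVP//B3LYP-D3(BJ)/def2-SVP in the gas phase.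

The standard state comes next. Changing it in the harmonic treatment gives a barrier that comes to 18.8 kcal/mol in free energy (harmonic, 1 M) above the separated molecules at ωB97M-V/def2-TZVP//B3LYP-D3(BJ)/def2-SVP in the gas phase. With both changes in place, our final entry for the saddle point is a barrier that comes to 18.9 kcal/mol in free energy (low modes after Grimme, 1 M) above the separated molecules at ωB97M-V/def2-TZVP//B3LYP-D3(BJ)/def2-SVP in the gas phase.

And where does the step lead, once the ring has closed?

The step shows a reaction energy that comes to -42.4 kcal/mol in electronic energy between the minima at the two ends of the path at ωB97M-V/def2-TZVP//B3LYP-D3(BJ)/def2-SVP in the gas phase.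

The same step shows a reaction energy that comes to -36.5 kcal/mol in electronic energy between the minima at the two ends of the path at B3LYP-D3(BJ)/def2-SVP in the gas phase.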